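`[RhH2+:7]<-1(<-[P:5](C)(C)C)(<-[P:1](C)(C)C)(<-[OH:8]C)<-[CH:4](CS/C=C(/C)n2c(noc2=O)C(=[O:6])c2ccc(cc2)Br)=[CH2:2]1>>[RhH+:7](<-[P:5](C)(C)C)([C@@H:4](CS/C=C(\n1c(=O)onc1C(=[O:6])c1ccc(cc1)Br)C)[CH3:2])(<-[P:1](C)(C)C)<-[OH:8]C` You asked: how tall is the barrier for this alkene to pick up a hydrogen from rhodium? Start at the bromine on the benzene ring and walk inward. Opposite it the ring carries the ketone with O6, whose carbon joins a five-membered ring of two nitrogens, one oxygen and two carbons, one of them a ring carbonyl. A ring nitrogen bears an alkene carbon with a methyl group; the partner alkene carbon bears sulfur, and a methylene group leads on to C4, double-bonded to C2. An arrow marks a ligand atom that lends electrons to the metal, and neighbouring carbons with arrows are held side-on as one unit. Both C4 and C2 lean on Rh7, the end of the walk. At the start Rh7 carries two trimethylphosphine ligands and methanol. In kind, the step is an insertion of an alkene into one rhodium-hydrogen bond of a cationic dihydride. The alkene starts lined up with the bond from Rh7 to H7, so no turn is in the barrier. The energies and structures stem from a neural network potential named OrbMol v2. The system holds one positive charge overall, and no counterion was included.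

The forecaster saw a note on the starting form, the drawing and the kind of step, and no number, and it took the metal for a cationic, electron-poor rhodium centre well set up for insertion, with the alkene already aligned and the positive charge making it a good acceptor. It reasoned that H7 had only a short way to travel to the unhindered terminal carbon C2, while C4 stayed on the metal as a secondary alkyl centre carrying the long sulfur arm. It judged that the remaining hydride weakened the metal's hold on its partners and that the phosphines enriched the moving hydride, while the crowding at C4 and the tail, pointing away from the metal, raised the barrier only slightly. It weighed the new carbon-hydrogen and metal-alkyl bonds against the lost metal-hydride bond and the alkene's pi bond, and it took the unsaturated five-coordinate metal to recover partly through an agostic contact from the new methyl group or through nearby sulfur, which made the step moderately downhill. It placed the saddle point early and three-centred, with the metal-hydrogen bond stretched only modestly.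

OrbMol v2 aims to copy ωB97M-V/def2-TZVPD; a small network trained at that level on similar steps corrected the electronic energies. Zero-point energy is not part of the electronic energies, while a hydrogen moves in this step. Values are gas-phase electronic energy, counted from the starting minimum. This step has a barrier that comes to 2.2 kcal/mol. The path began from one initial conformer. The guess of 7.0 kcal/mol for the barrier was 4.8 kcal/mol too high. The second minimum sits 3.8 kcal/mol below the first; for end minus start the forecast stood at -6.0 kcal/mol, 2.2 kcal/mol too low. That leaves a barrier of 6.0 kcal/mol for the way back. One barrier of the step, forward or back, lies near the method's error. C2-H7 forms while Rh7-H7 and Rh7-C2 turn into an agostic contact. Rh7-H7 goes from 1.57 Å at the outset to 1.61 Å at the top and to 1.87 Å at the finish, and on Rh7-H7 at the saddle point the forecaster gave 1.68 Å, which is 0.07 Å too long. Rh7-C2 measures 2.24 Å at the top, against 2.26 Å at the outset and 2.33 Å at the finish. C4-C2 moves from 1.38 Å through 1.42 Å at the top to 1.50 Å. At the finish C2-H7 measures 1.18 Å. It is not drawn, but at the end H7 and C2 are still held by Rh7, an agostic contact. At the outset the distance H8···O6 is 1.9 Å, at the top 1.9 Å, at the finish 1.8 Å. The saddle-point length of C2-H7 is left out, as the method fixes it less well. Forms with the ligands rearranged were not computed.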